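Two furans go on the page to begin with, the methoxy member `COc1ccco1` and the bromo member `Brc1ccco1`. Each meets the same aldehyde, `O=CC(F)F`, and the two drawings differ only in the group on the ring carbon next to the ring oxygen. Drawn with numbered atoms, the methoxy case is `CO[c:9]1o[cH:1][cH:6][cH:3]1.FC(F)[CH:8]=[O:2]>>CO[C@:9]12O[C@H:1]([CH:6]=[CH:3]1)[C@H:8](C(F)F)[O:2]2`, and the bromo case is `Br[c:9]1o[cH:1][cH:6][cH:3]1.FC(F)[CH:8]=[O:2]>>FC(F)[C@@H:8]1[C@H:1]2O[C@:9](Br)([CH:3]=[CH:6]2)[O:2]1`.

Follow the numbers round the ring. C9 carries the group, the ring oxygen links C9 to C1, and C1, C6 and C3 each carry a hydrogen on the way round to C9. On the aldehyde, C8 is the carbonyl carbon, O2 is its oxygen, and C8 also carries the difluoromethyl group. Two bonds form in the same step, C1-C8 and C9-O2. The furan takes up the carbon-oxygen double bond of the aldehyde across C1 and C9, and the reacting atoms form a ring of six atoms: C1, C6, C3, C9, O2 and C8. In the drawing, C6-C3 rises to a double bond, while C1-C6 and C3-C9 drop to single bonds. C8-O2 drops to a single bond as well. The result is a bridged product, `CO[C@@:9]12[CH:3]=[CH:6][C@@H:1](O1)[C@H:8](C(F)F)[O:2]2` for the methoxy member, in which the ring oxygen still joins C1 to C9. C9 ends up with four neighbours: the group, the ring oxygen, O2 and C3.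

The other two furans are the ethyl member `CC[c:9]1[cH:3][cH:6][cH:1]o1` and the methylthio member `CS[c:9]1[cH:3][cH:6][cH:1]o1`. Everything outside the group is the same in all four drawings. What differs is the atom that ties the group to C9: a carbon in the ethyl member, an oxygen in the methoxy member, a sulfur in the methylthio member, and the bromine itself in the bromo member. The methoxy and methylthio groups belong together as drawn, each being a methyl on a single linking atom. The ethyl group is a chain of two carbons, and the bromo group is one atom with nothing behind it. In every case the group sits directly on a reacting atom, the carbon that takes up O2, and the ring oxygen lies between that carbon and C1.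

How high is the climb, and how far does a change at that one carbon shift it? Here the level is ωB97M-V/def2-TZVP//B3LYP-D3(BJ)/def2-SVP in the gas phase, energies are told in electronic energy and a barrier is measured from the separated molecules, save where something else is named. Starting with the two furans we opened on, the lowest barrier in electronic energy above the separated molecules at ωB97M-V/def2-TZVP//B3LYP-D3(BJ)/def2-SVP in the gas phase in the series is 7.0 kcal/mol, for the methoxy member. Against that, the highest barrier in electronic energy above the separated molecules at ωB97M-V/def2-TZVP//B3LYP-D3(BJ)/def2-SVP in the gas phase in the series is 17.4 kcal/mol, for the bromo member. Between those two members the calculation finds a range of 10.4 kcal/mol between the lowest and the highest value of the barrier in electronic energy above the separated molecules at ωB97M-V/def2-TZVP//B3LYP-D3(BJ)/def2-SVP in the gas phase in the series. The furan with a carbon on C9 comes with a barrier for the ethyl member of 13.8 kcal/mol in electronic energy above the separated molecules at ωB97M-V/def2-TZVP//B3LYP-D3(BJ)/def2-SVP in the gas phase. The furan with a sulfur on C9 comes with a barrier for the methylthio member of 12.8 kcal/mol in electronic energy above the separated molecules at ωB97M-V/def2-TZVP//B3LYP-D3(BJ)/def2-SVP in the gas phase.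

One number per furan tells how high the pass is. The next questions ask what the atoms are doing up there. Before any bond is compared, bond orders are Wiberg bond orders in the IAO basis, at B3LYP-D3(BJ)/def2-SVP. Where on the path does the transition state stand? The transition state is central in all four members. Which of the two new bonds has come further? At the transition state of the methoxy member, C1-C8 is further along than C9-O2, and at the transition state of the bromo member, C9-O2 is less advanced than C1-C8. Now take the new carbon-carbon bond by itself. In rising order of the share of its change in bond order that C1-C8 has made at the transition state: the ethyl member, 63%, and the bromo member, 65%, and the methoxy member, 65%, about the same; the methylthio member, 72%. Then comes the new bond at the carbon that carries the group. In rising order of the share of its change in bond order that C9-O2 has made at the transition state: the methoxy member, 25%; the methylthio member, 33%, and the bromo member, 35%, and the ethyl member, 36%, about the same. For the two furans we opened on, the two forming bonds have made 45% of their change in bond order on average at the transition state of the methoxy member, and the two forming bonds have made 50% of their change in bond order on average at the transition state of the bromo member. How evenly do the two bonds change in each furan? In rising order of the synchronicity at the transition state: the methoxy member, 0.56; the methylthio member, 0.63; the bromo member, 0.71, and the ethyl member, 0.72, about the same.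

The last quantity to look at is the energy of the bridged product against the two starting molecules. In rising order of the reaction energy in electronic energy between the separate, relaxed molecules of the two sides at ωB97M-V/def2-TZVP//B3LYP-D3(BJ)/def2-SVP in the gas phase: the methoxy member, -12.2 kcal/mol; the ethyl member, -7.1 kcal/mol; the bromo member, -5.4 kcal/mol, and the methylthio member, -5.3 kcal/mol, about the same. Does the reaction energy go along with the barrier here? Among the four members, in every pair that differs in both, save the ethyl and methylthio pair, whose barriers lie close together, the lower barrier in electronic energy above the separated molecules at ωB97M-V/def2-TZVP//B3LYP-D3(BJ)/def2-SVP in the gas phase goes with the lower reaction energy between the separate, relaxed molecules of the two sides; in one further pair the barrier differs though the reaction energy does not.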